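`CC[C:4]#[N+:3][N-:2]C.C[C:1]#[CH:6]>>CC[c:4]1[n:3][n:2](C)[c:1](C)[cH:6]1`

`C[N-:2][N+:3]#[C:4]C(F)(F)F.C[C:1]#[CH:6]>>C[n:2]1[n:3][c:4](C(F)(F)F)[cH:6][c:1]1C`

Read from left to right, both reactions drawn here are of one class: each is a 1,3-dipolar cycloaddition of a nitrile imine to an alkyne.

In both the ethyl member and the trifluoromethyl member, the alkyne is propyne: its terminal carbon C6 carries a hydrogen, its internal carbon C1 carries a methyl group, and C6-C1 is its triple bond. The dipole in both is the chain of atoms C4, N3 and N2, drawn with a triple bond between C4 and N3, a positive formal charge on N3 and a negative formal charge on N2, and N2 carries a methyl group. Two bonds form in each reaction: C4-C6 joins the carbon end of the dipole to the terminal alkyne carbon, and N2-C1 joins its nitrogen end to the internal alkyne carbon. The drawing shows no bond breaking, and the five atoms C4, N3, N2, C1 and C6 close into a ring. The one group that is changed sits on C4, an atom that gains a bond: an ethyl group in the ethyl member, a trifluoromethyl group in the trifluoromethyl member. Each product is a neutral pyrazole, with a methyl group on N2, a methyl group on C1, a hydrogen on C6 and the changed group on C4.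

Every barrier below is computed at B3LYP-D3(BJ)/def2-SVP in the gas phase; one set of geometries, from B3LYP-D3(BJ)/def2-SVP, serves both kinds of energy, and the harmonic frequencies come from there too; two barriers that lie 1.0 kcal/mol or less apart count as too close to call; both members' barriers are counted from the separated molecules; the zero-point-corrected energy is the electronic energy plus the zero-point energy of the harmonic vibrations. The ethyl member comes to a barrier of 4.9 kcal/mol in electronic energy, the trifluoromethyl member to one of 3.9 kcal/mol; the gap, 1.0 kcal/mol, is too close to call. In the zero-point-corrected energy one finds a barrier of 5.8 kcal/mol for the ethyl member and of 4.6 kcal/mol for the trifluoromethyl member; between the two lies a gap of 1.2 kcal/mol, the trifluoromethyl member being the lower. Going from electronic energy to the zero-point-corrected energy, the barrier of the ethyl member moves by +0.9 kcal/mol, that of the trifluoromethyl member by +0.7 kcal/mol; the gap, the trifluoromethyl member's barrier less the ethyl member's, goes from -1.0 kcal/mol to -1.2 kcal/mol: a move of 0.2 kcal/mol. Taking the counted pairs of the class together, 35 pairs of 56 reactions, by size, the median move is 0.7 kcal/mol for a barrier and 0.1 kcal/mol for a gap, and eight gaps of ten move by 0.2 kcal/mol or less; where the gap is called in electronic energy, in 20 pairs, the order holds in the zero-point-corrected energy in 20, turns in none and is too close to call in none; this pair is one of those counted. For a further pair of this class, the gap in the zero-point-corrected energy is usually found within 0.2 kcal/mol of the gap in electronic energy; the barriers themselves move at least twice as far: 0.7 kcal/mol in the median against 0.1 kcal/mol; the 0.2 kcal/mol comes from the spread of the gaps' moves and says nothing of the error of the harmonic treatment. With 0.2 kcal/mol, the move of this pair's gap lies within the allowance of 0.2 kcal/mol; the order of the two is too close to call in electronic energy and called in the zero-point-corrected energy, with the trifluoromethyl member the lower.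

How often such an estimate holds was counted on some computed cases of the class; for further cases it may hold less often.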